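Start with what the forecaster had in front of it: two structures, the bonds that change, the level of theory, the medium and the question asked. It had no number from the calculation, and for the moment neither do you. Here is the reaction as drawn: `CN(C)C(=O)c1cc[n:4]cc1.N#C[CH2:1][Br:5]>>CN(C)C(=O)c1cc[n+:4]([CH2:1]C#N)cc1.[Br-:5]`. As drawn, from left to right, this step is a Menshutkin-type alkylation of an azine at nitrogen by an alkyl halide. Partner A is `CN(C)C(=O)c1cc[n:4]cc1`, which bears N4, and partner B is `N#C[CH2:1][Br:5]`, which bears C1 and Br5.

Now read the drawing. N4 is the ring nitrogen of partner A, and the dimethylamide group sits on the ring carbon opposite N4. In partner B, C1 is a methylene carbon bonded to Br5 and to the cyano group. N4-C1 forms and C1-Br5 breaks. Both partners are drawn neutral, while the product side shows a positively charged ring nitrogen and a free bromide.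

What did the forecaster make of this? The forecaster reasoned that two neutral molecules must become an ion pair, and it expected a real barrier on the way. The forecaster thought that the dimethylamide group would pull density from the ring and make N4 somewhat less nucleophilic. That should raise the barrier a little. The forecaster reasoned that the cyano group would activate C1 for backside displacement. Bromide was expected to leave readily. The forecaster inferred a figure for the barrier from these points.

Then you come to the geometry. The forecaster pictured N4-C1 at the saddle point as longer than a finished carbon-nitrogen bond yet short of a van der Waals contact. It expected C1-Br5 to be clearly stretched beyond its length in the reactant. And where on the path should the saddle point lie? The forecaster judged the nucleophile moderately good and the leaving group excellent. It thought that the activated carbon and the solvent's stabilising of the separating charges would count as well. The transition state should therefore lie near the middle of the path.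

Now turn to the calculation. At the saddle point it finds a single imaginary frequency of 471i cm-1. Along the path the bonds change in one stage.

Take the bond being made. You have N4-C1 measuring 1.48 Å at the product end of the path, then N4-C1 measuring 2.13 Å at the transition state. The forecast of 2.05 Å for N4-C1 is 0.08 Å shorter than the calculated value and counts as a hit.

Now take the bond that goes. Here you have C1-Br5 measuring 1.97 Å at the reactant end of the path, then C1-Br5 measuring 2.43 Å at the transition state. The forecast of 2.50 Å for C1-Br5 is 0.07 Å longer than the calculated value and counts as a hit.

Lengths alone leave the look of the saddle point open, so you need a second measure. By bond order is meant the Wiberg bond order in the IAO basis, by charge the IAO charge, at B3LYP-D3(BJ)/ma-def2-SVP (with p functions on hydrogen). How far have the bonds come? The optimised structure has an N4-C1 bond order of 0.33 at the transition state and a C1-Br5 bond order of 0.50. N4-C1 has made 34% of its change in bond order, and C1-Br5 has made 49% of its change in bond order. On average the two forming and breaking bonds stand at 42% of their change in bond order. The same structure has a synchronicity of 0.82 at the transition state. The blind forecast that the transition state would be central holds: the transition state is central.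

What happens to the charges? Br5 carries a charge of -0.04 e on Br5 at the reactant end of the path, then a charge of -0.51 e on Br5 at the transition state. Between the molecules, partner A has given up 0.33 e of charge at the transition state, and partner B has taken up 0.33 e of charge at the transition state.

That leaves the energies. What follows is enthalpy at ωB97M-V/def2-TZVP on geometries from B3LYP-D3(BJ)/ma-def2-SVP (with p functions on hydrogen) in a conductor-like polarizable continuum model of acetonitrile wherever nothing else is named, with each barrier counted from the separated molecules; the geometries were optimised in that medium too. Which pairing of frontier orbitals has the narrower gap? The gap from the HOMO of partner B to the LUMO of partner A at B3LYP-D3(BJ)/ma-def2-SVP (with p functions on hydrogen), 6.7 eV, is larger than the gap from the HOMO of partner A to the LUMO of partner B at B3LYP-D3(BJ)/ma-def2-SVP (with p functions on hydrogen), 5.2 eV.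

How do the two sides of the reaction compare? The computed step has a reaction energy of -8.4 kcal/mol in enthalpy between the separate, relaxed molecules of the two sides at ωB97M-V/def2-TZVP//B3LYP-D3(BJ)/ma-def2-SVP (with p functions on hydrogen) in a conductor-like polarizable continuum model of acetonitrile.

What does the saddle point cost each partner? Partner by partner, the 0.5 kcal/mol of electronic energy to distort partner A, the 21.6 kcal/mol of electronic energy to distort partner B and the electronic interaction energy of -12.3 kcal/mol between them add up to the barrier of 9.8 kcal/mol in electronic energy above the separated molecules at B3LYP-D3(BJ)/ma-def2-SVP (with p functions on hydrogen) in a conductor-like polarizable continuum model of acetonitrile.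

One height remains, the one you came for. The calculation gives a barrier of 18.4 kcal/mol in enthalpy above the separated molecules at ωB97M-V/def2-TZVP//B3LYP-D3(BJ)/ma-def2-SVP (with p functions on hydrogen) in a conductor-like polarizable continuum model of acetonitrile. The blind forecast of 18.0 kcal/mol for the barrier in enthalpy above the separated molecules at ωB97M-V/def2-TZVP//B3LYP-D3(BJ)/ma-def2-SVP (with p functions on hydrogen) in a conductor-like polarizable continuum model of acetonitrile lies 0.4 kcal/mol under the calculated value and counts as a hit.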